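Bonds to make and to undo, read from `[CH2:9]=[CH:8][CH:1]=[CH2:5].COC(=O)[C:2](F)=[CH2:7]>>COC(=O)[C@@:2]1(F)[CH2:5][CH:1]=[CH:8][CH2:9][CH2:7]1`: C9-C7 and C5-C2 form, C9-C8, C1-C5 and C7-C2 each drops to a single bond, and C8-C1 rises to a double bond.

The step drawn here, read from left to right, is a Diels-Alder reaction.

The left side holds two separate molecules. One is butadiene, `[CH2:9]=[CH:8][CH:1]=[CH2:5]`, a chain of four carbons running C9, C8, C1, C5, with methylene ends at C9 and C5 and one hydrogen on each of the inner carbons C8 and C1. The other is the dienophile `[CH2:7]=[C:2](F)C(=O)OC`, a methyl ester in which the alkene carbon C2 carries both fluorine and the ester carbonyl carbon, while the other alkene carbon, C7, is a methylene end. The right side holds a single molecule, `COC(=O)[C@@:2]1(F)[CH2:5][CH:1]=[CH:8][CH2:9][CH2:7]1`, a cyclohexene whose ring reads C2, C5, C1, C8, C9, C7. C5, C9 and C7 are ring methylene groups, with hydrogen as their sole substituent. With fluorine, the ester carbonyl carbon, C5 and C7 attached, C2 is a stereocentre, and the drawing fixes one configuration there.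

By reaction energy is meant the difference between the separate, relaxed molecules of the two sides; all energies are electronic energies in the gas phase; one set of geometries, optimised at B3LYP-D3(BJ)/def2-SVP, serves both levels.

For this step the calculation gives a reaction energy of -39.8 kcal/mol at B3LYP/def2-SVP and of -47.7 kcal/mol at B3LYP-D3(BJ)/def2-SVP, a shift of -7.9 kcal/mol.

For this class (4,069 counted steps), the median shift is -9.3 kcal/mol, with eight of ten between -11.3 kcal/mol and -7.7 kcal/mol; this step, one of those counted, lies inside that span.

On a further step of the class, take 9.3 kcal/mol off the value at B3LYP/def2-SVP, and the result estimates that step's reaction energy at B3LYP-D3(BJ)/def2-SVP; 2.0 kcal/mol is the margin, as far as that span reaches from the median; that margin is on the change of level alone.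

Worked on this step, -39.8 kcal/mol less 9.3 kcal/mol makes -49.1 kcal/mol; at B3LYP-D3(BJ)/def2-SVP the calculation gives -47.7 kcal/mol; the difference, 1.4 kcal/mol, is inside the margin.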